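`CC(=O)[C:4]#[N+:7][O-:2].CO[C:3]#[C:8]C`

Let us start with the bonds. C4-C8 forms and O2-C3 forms; those are the two new links between the partners. We write the whole step as `CC(=O)[C:4]#[N+:7][O-:2].CO[C:3]#[C:8]C>>CO[c:3]1[o:2][n:7][c:4](C(C)=O)[c:8]1C`. One partner is `CC(=O)[C:4]#[N+:7][O-:2]`, where C4 carries the acetyl group, N7 bears the formal positive charge and O2 the formal negative one. The other partner is `CO[C:3]#[C:8]C`, an alkyne with a methoxy group on C3 and a methyl group on C8. In the product `CO[c:3]1[o:2][n:7][c:4](C(C)=O)[c:8]1C` we read a five-membered ring as drawn, running through C3, O2, N7, C4 and C8. The triple bond C4-N7 drops to a double bond, and the triple bond C8-C3 drops to a double bond as well. At the saddle point the reacting atoms form a ring of five atoms.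

Now we need energies, and for that a convention: unless something else is named, an energy here is an electronic energy at B3LYP-D3(BJ)/def2-SVP in the gas phase, and a barrier is counted from the complex of the two partners. The saddle point and the minima on both sides are optimised at that level, and every other level we look at is a single point on those same structures.

How high is the climb from the complex to the saddle point, and what does the ring closure return? For the climb the calculation gives a barrier of 13.8 kcal/mol in electronic energy above the complex of the two partners at B3LYP-D3(BJ)/def2-SVP in the gas phase. Across the whole step we find a reaction energy in electronic energy between the minima at the two ends of the path at B3LYP-D3(BJ)/def2-SVP in the gas phase that comes to -83.2 kcal/mol.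

What is the number when the level is changed and the structures are kept? We stay with the same functional for a start and take away the dispersion term, which yields a barrier of 14.6 kcal/mol in electronic energy above the complex of the two partners at B3LYP/def2-SVP//B3LYP-D3(BJ)/def2-SVP in the gas phase. Against the geometry's own level, in electronic energy in the gas phase, the change from B3LYP-D3(BJ)/def2-SVP to B3LYP/def2-SVP//B3LYP-D3(BJ)/def2-SVP moves the barrier, counted from the complex of the two partners, by 0.8 kcal/mol, which counts as about the same. The step as a whole has a reaction energy in electronic energy between the minima at the two ends of the path at B3LYP/def2-SVP//B3LYP-D3(BJ)/def2-SVP in the gas phase that comes to -82.7 kcal/mol.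

Next we put the dispersion term back and exchange the basis set. Here we obtain a barrier of 11.2 kcal/mol in electronic energy above the complex of the two partners at B3LYP-D3(BJ)/6-31G(d)//B3LYP-D3(BJ)/def2-SVP in the gas phase. As for the shift, in electronic energy in the gas phase, the change from B3LYP-D3(BJ)/def2-SVP to B3LYP-D3(BJ)/6-31G(d)//B3LYP-D3(BJ)/def2-SVP lowers the barrier, counted from the complex of the two partners, by 2.6 kcal/mol.

Then another functional, with two basis sets in turn. With the first of them, in electronic energy in the gas phase, the change from B3LYP-D3(BJ)/def2-SVP to PBE0-D3(BJ)/def2-SVP//B3LYP-D3(BJ)/def2-SVP moves the barrier, counted from the complex of the two partners, by 0.2 kcal/mol, which counts as about the same. With the second, in electronic energy in the gas phase, the change from B3LYP-D3(BJ)/def2-SVP to PBE0-D3(BJ)/def2-TZVP//B3LYP-D3(BJ)/def2-SVP moves the barrier, counted from the complex of the two partners, by 0.4 kcal/mol, which counts as about the same. The reaction energies belong beside these: we have a reaction energy in electronic energy between the minima at the two ends of the path at PBE0-D3(BJ)/def2-SVP//B3LYP-D3(BJ)/def2-SVP in the gas phase that comes to -91.5 kcal/mol, and then a reaction energy in electronic energy between the minima at the two ends of the path at PBE0-D3(BJ)/def2-TZVP//B3LYP-D3(BJ)/def2-SVP in the gas phase that comes to -89.1 kcal/mol.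

One level remains on our board. What does it make of this step on the same geometries? For the climb we now write down a barrier of 20.2 kcal/mol in electronic energy above the complex of the two partners at M06-2X/def2-TZVP//B3LYP-D3(BJ)/def2-SVP in the gas phase. For the step end to end it has a reaction energy in electronic energy between the minima at the two ends of the path at M06-2X/def2-TZVP//B3LYP-D3(BJ)/def2-SVP in the gas phase that comes to -85.2 kcal/mol. Set against where we began, in electronic energy in the gas phase, the change from B3LYP-D3(BJ)/def2-SVP to M06-2X/def2-TZVP//B3LYP-D3(BJ)/def2-SVP raises the barrier, counted from the complex of the two partners, by 6.4 kcal/mol.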